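Start with what sits at the reacting atoms in this reaction: `Clc1cc(Cl)c[n:1]c1.Clc1ccc([C:3](=[O:2])[O:5][OH:6])cc1>>Clc1cc(Cl)c[n+:1]([O-:6])c1.Clc1ccc([C:3]([OH:2])=[O:5])cc1`. As drawn, from left to right, this step is an oxidation of a pyridine at nitrogen to its N-oxide by a peracid.

What does the pyridine bring to the reaction? You find N1 in a six-membered ring, between two ring carbons that each bear a hydrogen, and N1 itself carries no substituent. The two chlorines stand on the ring carbons beyond those neighbours, and the ring carbon between the chlorines lies opposite N1.

And what does the peracid bring? Its benzene ring bears a chlorine opposite the ring carbon that carries C3. Read the acid group from there: C3 holds O2 by a double bond and O5 by a single bond, O5 is joined to O6, and O6 bears H6 at the end of the chain.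

Now, which bonds have to change? Look at O6 and you have the centre of the step. It holds two single bonds, and both are lost: the O6-O5 bond breaks and the O6-H6 bond breaks. In their place, the N1-O6 bond forms, which leaves N1 with a formal positive charge and O6, bound to nothing else, with a formal negative charge.

Where does H6 end up? The H6-O2 bond forms, on the oxygen that was doubly bound to C3. At that carbon, C3-O2 drops to a single bond and O5-C3 rises to a double bond, which gives a carboxylic acid with O2 as its hydroxyl oxygen and O5 as its carbonyl oxygen.

Gas phase, electronic energies, barriers from the separated molecules; the geometries come from B3LYP-D3(BJ)/def2-SVP. Between M06-2X/def2-TZVP and ωB97M-V/def2-TZVP this step's barrier moves by -3.9 kcal/mol: from 27.8 kcal/mol to 23.9 kcal/mol. The moves of 58 steps computed alike in its class have the median -3.8 kcal/mol; eight of ten are found in the span from -4.0 kcal/mol to -3.6 kcal/mol: this step lies inside that span. On a next step computed alike the M06-2X/def2-TZVP barrier and the class's median together estimate the barrier that ωB97M-V/def2-TZVP would give, allowance 0.2 kcal/mol: of the steps counted, eight of ten or more bear that out. Before anything is added, this step's two barriers stand 3.9 kcal/mol apart; the sum comes to 24.0 kcal/mol with the median, 0.1 kcal/mol away: within the allowance. This step does not belong to the 58 steps counted.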